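`C/[N+:9]([CH2-:6])=[CH:4]\C#N.C/[CH:1]=[CH:7]/[N+](=O)[O-]`

What does this step make of its two molecules, and which bonds are new on the product side? On the one molecule a cyano group sits on C4 and a methyl group on N9, and C6 is a methylene end; on the other a nitro group sits on C7 and a methyl group on C1. The step as drawn is `C/[N+:9]([CH2-:6])=[CH:4]\C#N.C/[CH:1]=[CH:7]/[N+](=O)[O-]>>C[N:9]1[CH2:6][C@@H:1](C)[C@H:7]([N+](=O)[O-])[C@H:4]1C#N`. The step drawn here, read from left to right, is a 1,3-dipolar cycloaddition of an azomethine ylide to an alkene.

The ylide `[CH2-:6]/[N+:9](C)=[CH:4]/C#N` has the three-atom chain C4, N9, C6: N9 carries the formal positive charge and is double-bonded to C4, and C6 carries the formal negative charge. The alkene `C/[CH:1]=[CH:7]/[N+](=O)[O-]` has its double bond between C1 and C7, with the methyl group and the nitro group drawn trans across it. The product `C[C@@H:1]1[CH2:6][N:9](C)[C@H:4](C#N)[C@H:7]1[N+](=O)[O-]` is a single neutral molecule built on a saturated ring of five atoms, one nitrogen and four carbons. Two bonds are new on the product side: C4-C7 forms and C6-C1 forms. C7-C1 drops to a single bond. The ylide's carbon-nitrogen double bond is drawn as a single bond in the product, and the formal charges on its nitrogen and its methylene carbon are gone. C1, C7 and C4 are drawn as stereocentres in the product.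

By reaction energy is meant the difference between the separate, relaxed molecules of the two sides; the comparison is of electronic energies in the gas phase; the geometries come from B3LYP-D3(BJ)/def2-SVP and stay the same at both levels. This step's reaction energy is -58.4 kcal/mol at M06-2X/def2-TZVP and -63.6 kcal/mol at ωB97M-V/def2-TZVP, a shift of -5.2 kcal/mol. In this class, with 449 steps counted, the median shift is -4.5 kcal/mol and eight of ten fall between -5.3 kcal/mol and -3.6 kcal/mol; among those counted, this step lies inside that span. For a further step in this class, its reaction energy at M06-2X/def2-TZVP less 4.5 kcal/mol stands for the one at ωB97M-V/def2-TZVP, with a margin of 0.9 kcal/mol, that span's farthest reach from its median; such a margin covers the move from one level to the other and says nothing of the error left at the second. Worked on this step, -58.4 kcal/mol less 4.5 kcal/mol makes -62.9 kcal/mol, where ωB97M-V/def2-TZVP gives -63.6 kcal/mol; the two values lie 0.7 kcal/mol apart, inside the margin.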